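The drawing tells me which groups sit at the reacting atoms: `Fc1c(F)c(F)c([N:5]=[N+:2]=[N-:1])c(F)c1F.CCS(=O)(=O)[C:9]#[N:6]>>CCS(=O)(=O)[c:9]1[n:5](-c2c(F)c(F)c(F)c(F)c2F)[n:2][n:1][n:6]1`. N5, the azide nitrogen joined to the ring, carries a benzene ring with five fluorines on it, and N1 is the bare terminal nitrogen of the azide. C9, the carbon of the cyano group, is joined directly to the sulfur of an ethylsulfonyl group, and N6, the nitrogen of that cyano group, carries nothing else.

As drawn, from left to right, this step is a 1,3-dipolar cycloaddition of an organic azide to a cyano group.

Two bonds form, N5-C9 and N1-N6. The product has a five-membered ring of four nitrogens and one carbon, with the fluorinated benzene ring and the ethylsulfonyl group on neighbouring ring atoms.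

One saddle point can be quoted as several barriers. So how high is it, counted from where, with which method, and in which medium?

The level is ωB97M-V/def2-TZVP//B3LYP-D3(BJ)/def2-SVP in the gas phase, the energies are given in electronic energy and a barrier is counted from the separated molecules, unless something else is named. The saddle point comes in with a barrier of 15.8 kcal/mol above the separated molecules, in electronic energy at ωB97M-V/def2-TZVP//B3LYP-D3(BJ)/def2-SVP in the gas phase.

That is one start. The reactant end of the path is a complex of the two partners, a minimum of its own. Starting there, the calculation reports a barrier of 22.8 kcal/mol above the complex of the two partners, in electronic energy at ωB97M-V/def2-TZVP//B3LYP-D3(BJ)/def2-SVP in the gas phase. On the gap between the two starting points, counted from the complex of the two partners the barrier in electronic energy at B3LYP-D3(BJ)/def2-SVP in the gas phase is 11.1 kcal/mol higher than counted from the separated molecules. Keep basis-set superposition in mind: with a double-zeta basis, partners that sit close use each other's basis functions, so the complex and the saddle point both come out a few kcal/mol too low relative to the separated molecules.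

Now I hold the structures still and swap the method. What does each one give? Keeping the structures of the saddle point and of the minima on both sides as B3LYP-D3(BJ)/def2-SVP gave them, the barrier in electronic energy above the separated molecules in the gas phase is 8.6 kcal/mol at B3LYP-D3(BJ)/def2-SVP, 9.0 kcal/mol at B3LYP-D3(BJ)/6-31G(d), 15.1 kcal/mol at B3LYP-D3(BJ)/def2-TZVP, 13.9 kcal/mol at M06-2X/6-31G(d) and 15.8 kcal/mol at ωB97M-V/def2-TZVP. Taken one change at a time, in electronic energy in the gas phase, the change from B3LYP-D3(BJ)/def2-SVP to B3LYP-D3(BJ)/6-31G(d)//B3LYP-D3(BJ)/def2-SVP moves the barrier, counted from the separated molecules, by 0.4 kcal/mol: the two values count as about the same. Then, in electronic energy in the gas phase, the change from B3LYP-D3(BJ)/def2-SVP to B3LYP-D3(BJ)/def2-TZVP//B3LYP-D3(BJ)/def2-SVP raises the barrier, counted from the separated molecules, by 6.5 kcal/mol. Last of the three, in electronic energy in the gas phase, the change from B3LYP-D3(BJ)/def2-SVP to M06-2X/6-31G(d)//B3LYP-D3(BJ)/def2-SVP raises the barrier, counted from the separated molecules, by 5.3 kcal/mol.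

Solvent comes at the end, with two solvents and two continuum models for each. Going from the gas phase to a conductor-like polarizable continuum model of acetonitrile at B3LYP-D3(BJ)/def2-SVP, in electronic energy, raises the barrier, counted from the separated molecules, by 2.5 kcal/mol. Switching the model, going from the gas phase to the SMD (solvation model based on density) continuum model of acetonitrile at B3LYP-D3(BJ)/def2-SVP, in electronic energy, moves the barrier, counted from the separated molecules, by 0.7 kcal/mol: the two values count as about the same. Toluene next: going from the gas phase to a conductor-like polarizable continuum model of toluene at B3LYP-D3(BJ)/def2-SVP, in electronic energy, raises the barrier, counted from the separated molecules, by 1.4 kcal/mol. Switching the model once more, going from the gas phase to the SMD (solvation model based on density) continuum model of toluene at B3LYP-D3(BJ)/def2-SVP, in electronic energy, moves the barrier, counted from the separated molecules, by 0.3 kcal/mol: the two values count as about the same.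

And where does the step lead? The step has a reaction energy of -24.8 kcal/mol between the minima at the two ends of the path, in electronic energy at B3LYP-D3(BJ)/def2-SVP in the gas phase. It also has a reaction energy of -29.2 kcal/mol between the minima at the two ends of the path, in electronic energy at ωB97M-V/def2-TZVP//B3LYP-D3(BJ)/def2-SVP in the gas phase.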